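Read the groups off the drawn reaction, `[H]/N=[C:5]([C:9](=O)O)/[CH:2]=[N:4]/C>>C[N:4]([C:9](=O)O)[CH:2]=[C:5]=N`. C5 carries the carboxyl group, with C9 as its carbon, and a doubly bonded nitrogen with its hydrogen. C2 is the neighbour of C5. It bears one hydrogen and a double bond to N4, and N4 carries the methyl group. On the right of the arrow the carboxyl group stands on N4, which keeps its methyl group, and C2, C5 and the nitrogen with its hydrogen make a cumulated chain.

So the carboxyl group moves from C5 to N4 across C2. C9-N4 forms and C9-C5 breaks in the same step, while C5-C2 rises to a double bond and C2-N4 drops to a single bond. At the transition state the reacting atoms form a ring of four atoms.

From these structures the forecaster reasoned that the lone pair of N4 would lean toward the electrophilic C9. It expected C9-N4 to start forming while C9-C5 still stood. The forecaster concluded that C9-C5 would give way in a distinct later phase, which would make a path of two stages. The forecaster argued that the step should be uphill because the product would hold a cumulated unit and lose the conjugation of the carboxyl group with the imine. It inferred that the transition state should therefore be late. A four-centre shift was expected to suffer from its small ring and poor overlap. The forecaster judged that the pull between nitrogen and carbonyl carbon would give only partial relief, and it committed to a barrier on that reckoning.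

Two conventions come in here. Barriers are counted from the minimum at the reactant end of the path; unless something else is named they are given in electronic energy, in the gas phase, at B3LYP-D3(BJ)/def2-SVP. By bond order is meant the Wiberg bond order in the IAO basis.

The two bonds to watch are C9-N4 and C9-C5. 25% into the stretch of the path in which the bonds change, the electronic energy at B3LYP-D3(BJ)/def2-SVP in the gas phase stands at 34.9 kcal/mol above the minimum at the reactant end of the path; C9-N4 is 1.92 Å long (bond order 0.28), C9-C5 is 1.64 Å long (0.82).

Where does the transition state lie? The transition state comes at 50% of the stretch of the path in which the bonds change. The blind forecast that the transition state would be late holds: judged by how far the bond changes have come, the transition state is late.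

How high is the saddle point? Its height is a barrier in electronic energy above the minimum at the reactant end of the path at B3LYP-D3(BJ)/def2-SVP in the gas phase that comes to 58.6 kcal/mol. Beside it stands a barrier in electronic energy above the minimum at the reactant end of the path at ωB97M-V/def2-TZVP//B3LYP-D3(BJ)/def2-SVP in the gas phase that comes to 61.1 kcal/mol. On the height, the blind forecast of 45.0 kcal/mol for the barrier in electronic energy above the minimum at the reactant end of the path at B3LYP-D3(BJ)/def2-SVP in the gas phase lies 13.6 kcal/mol under the calculated value.

In what sequence do C9-N4 and C9-C5 change? The blind forecast that C9-N4 would change before C9-C5 along the path has the numbers leaning for it: the bond orders early in the stretch put C9-N4 ahead, though it does not lead by enough on every measure for a firm call.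

And how many stages does the path have? The forecast that the path would run in two stages does not hold: the path has a single stage.

Toward the close of the stretch, the atoms to look at are again C9, N4 and C5. 99% into the stretch of the path in which the bonds change, the electronic energy at B3LYP-D3(BJ)/def2-SVP in the gas phase stands at 15.2 kcal/mol above the minimum at the reactant end of the path; C9-N4 is 1.40 Å long (bond order 1.03), C9-C5 is 2.78 Å long (0.01). At 99% of that stretch the path is not yet at its end: the energy there lies 12.5 kcal/mol above the minimum at the product end of the path. The calculation gives a reaction energy in electronic energy between the minima at the two ends of the path at B3LYP-D3(BJ)/def2-SVP in the gas phase that comes to 2.7 kcal/mol.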